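`C/[CH:8]=[CH:5]/[CH2:4][O:1]/[CH:2]=[CH:6]\Cc1ccccc1`

Look at the reactant as drawn and start with what hangs on the reacting carbons. A methyl group sits on C8 and a benzyl group sits on C6. Each of those two carbons is the end of a double bond, C5-C8 on one side and C6-C2 on the other. Between the two double bonds lies a short link: C5 carries C4, C4 is bonded to O1, and O1 is bonded to C2. You can write the step like this: `C/[CH:8]=[CH:5]/[CH2:4][O:1]/[CH:2]=[CH:6]\Cc1ccccc1>>C[C@H:8]([CH:5]=[CH2:4])[C@H:6](Cc1ccccc1)[CH:2]=[O:1]`.

What has to change? C6-C8 forms and O1-C4 breaks. C2-O1 rises to a double bond, and so does C4-C5. C6-C2 drops to a single bond, and C5-C8 drops to a single bond. The new bond joins the two substituted carbons, and C2 ends as an aldehyde carbon on C6.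

The step drawn here, read from left to right, is a Claisen-type [3,3]-sigmatropic rearrangement of an allyl vinyl or allyl aryl ether, sulfide or amine.

The saddle point and the minima on both sides were optimised at B3LYP-D3(BJ)/def2-SVP in the gas phase. At the saddle point the reacting atoms form a ring of six atoms, in a boat shape. Every other level here is a single point on those geometries. So what do you want to know? How high is the barrier, and how far does that number differ from level to level?

The setting, unless another is named: electronic energy, B3LYP-D3(BJ)/def2-SVP, the gas phase, with a barrier measured from the reactant at its lowest located minimum. Your reference is a barrier that comes to 29.4 kcal/mol above the reactant at its lowest located minimum, in electronic energy at B3LYP-D3(BJ)/def2-SVP in the gas phase. Now take the other levels, one functional and one basis set after another. The first single point gives a barrier that comes to 34.1 kcal/mol above the reactant at its lowest located minimum, in electronic energy at B3LYP/def2-SVP//B3LYP-D3(BJ)/def2-SVP in the gas phase. Next comes a barrier that comes to 32.6 kcal/mol above the reactant at its lowest located minimum, in electronic energy at B3LYP/6-31G(d)//B3LYP-D3(BJ)/def2-SVP in the gas phase. The third gives a barrier that comes to 27.9 kcal/mol above the reactant at its lowest located minimum, in electronic energy at B3LYP-D3(BJ)/6-31G(d)//B3LYP-D3(BJ)/def2-SVP in the gas phase. The calculation closes the series with a barrier that comes to 34.4 kcal/mol above the reactant at its lowest located minimum, in electronic energy at ωB97X-D/6-311+G(d,p)//B3LYP-D3(BJ)/def2-SVP in the gas phase.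

And the far end of the path, the product? Your reference there is a reaction energy that comes to -13.9 kcal/mol between the reactant and the product, each at its lowest located minimum, in electronic energy at B3LYP-D3(BJ)/def2-SVP in the gas phase. In the same order of levels, you meet a reaction energy that comes to -9.8 kcal/mol between the reactant and the product, each at its lowest located minimum, in electronic energy at B3LYP/def2-SVP//B3LYP-D3(BJ)/def2-SVP in the gas phase. Then stands a reaction energy that comes to -10.8 kcal/mol between the reactant and the product, each at its lowest located minimum, in electronic energy at B3LYP/6-31G(d)//B3LYP-D3(BJ)/def2-SVP in the gas phase. The third single point gives a reaction energy that comes to -14.9 kcal/mol between the reactant and the product, each at its lowest located minimum, in electronic energy at B3LYP-D3(BJ)/6-31G(d)//B3LYP-D3(BJ)/def2-SVP in the gas phase. The series closes with a reaction energy that comes to -17.4 kcal/mol between the reactant and the product, each at its lowest located minimum, in electronic energy at ωB97X-D/6-311+G(d,p)//B3LYP-D3(BJ)/def2-SVP in the gas phase.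

Back to the barrier: how far does each level lie from the geometry's own? Taking the levels in the same order, set against B3LYP-D3(BJ)/def2-SVP, B3LYP/def2-SVP//B3LYP-D3(BJ)/def2-SVP raises the barrier, counted from the reactant at its lowest located minimum, by 4.7 kcal/mol; both barriers are in electronic energy in the gas phase. Next, set against B3LYP-D3(BJ)/def2-SVP, B3LYP/6-31G(d)//B3LYP-D3(BJ)/def2-SVP raises the barrier, counted from the reactant at its lowest located minimum, by 3.2 kcal/mol; both barriers are in electronic energy in the gas phase. With the third single point, set against B3LYP-D3(BJ)/def2-SVP, B3LYP-D3(BJ)/6-31G(d)//B3LYP-D3(BJ)/def2-SVP lowers the barrier, counted from the reactant at its lowest located minimum, by 1.5 kcal/mol; both barriers are in electronic energy in the gas phase. And for the last one, set against B3LYP-D3(BJ)/def2-SVP, ωB97X-D/6-311+G(d,p)//B3LYP-D3(BJ)/def2-SVP raises the barrier, counted from the reactant at its lowest located minimum, by 5.0 kcal/mol; both barriers are in electronic energy in the gas phase.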